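Student: What happens to the bonds when these two molecules react?

Tutor: The drawing is the place to start: `CCN=[C:9]=[N:8]CC.[O:6]=[CH:2][OH:7]>>CC/N=[C:9](/[NH:8]CC)[O:6][CH:2]=[O:7]`. Take the left side one molecule at a time. In `CCN=[C:9]=[N:8]CC`, C9 is the central carbon. It carries no hydrogen and is joined to two nitrogens, each by a double bond. One of these nitrogens is N8, the other has no label, and each of them bears an ethyl group. In `[O:6]=[CH:2][OH:7]`, C2 carries one hydrogen and two oxygens: O6 by a double bond and O7 by a single bond. O7 bears H7.

Now the right side, `CC/N=[C:9](/[NH:8]CC)[O:6][CH:2]=[O:7]`. The former H7 stands on N8, which keeps its ethyl group. O6 links C9 to C2, and O7 stays on C2 as the doubly bonded oxygen. The unlabelled nitrogen keeps its double bond to C9.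

Reading the two sides against each other gives the changes. N8-H7 forms, C9-O6 forms, and O7-H7 breaks, so two bonds form and one breaks. In the drawing, C2-O7 rises to a double bond. O6-C2 drops to a single bond, and N8-C9 drops to a single bond. As drawn, from left to right, this step is an addition of a carboxylic acid to a carbodiimide over a ring of six, giving the O-acylisourea.

Two matters stay open, and the path will answer both: where the transition state lies, and how the bonds change relative to one another. To walk along that path we need two conventions. What follows is electronic energy at B3LYP-D3(BJ)/def2-SVP in the gas phase, with each barrier counted from the complex of the two partners, wherever nothing else is named. The bond orders are of Wiberg's kind, in the IAO basis and the charges are IAO charges.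

Take H7 and O6 as the atoms to watch: at 1% of the stretch of the path in which the bonds change, the electronic energy at B3LYP-D3(BJ)/def2-SVP in the gas phase is 4.5 kcal/mol above the complex of the two partners, with N8-H7 at 1.61 Å (bond order 0.19), C9-O6 at 2.51 Å (0.03), O7-H7 at 1.02 Å (0.66).

Do the bonds change together or one after the other? Along the path O7-H7 and N8-H7 change together. Along the path C9-O6 lags behind O7-H7.

Where does the transition state lie? Judged by how far the bond changes have come at the transition state, 52% on average (under 40% early, over 60% late), the transition state is central; the per cent of the stretch says where it lies on the way, which is another measure.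

How high is the climb to it? In the calculation the climb comes out as a barrier of 15.1 kcal/mol at B3LYP-D3(BJ)/def2-SVP in the gas phase, in electronic energy, above the complex of the two partners. Beside it stands a barrier of 16.7 kcal/mol at ωB97M-V/def2-TZVP//B3LYP-D3(BJ)/def2-SVP in the gas phase, in electronic energy, above the complex of the two partners.

Return now to H7 and O6: at 40% of the stretch of the path in which the bonds change, the electronic energy at B3LYP-D3(BJ)/def2-SVP in the gas phase is 15.1 kcal/mol above the complex of the two partners, with N8-H7 at 1.12 Å (bond order 0.61), C9-O6 at 2.13 Å (0.21), O7-H7 at 1.43 Å (0.26).

The path goes on beyond the point at 40% of that stretch: the energy there is still 19.4 kcal/mol above the minimum at the product end of the path. The step comes with a -4.3 kcal/mol reaction energy at B3LYP-D3(BJ)/def2-SVP in the gas phase, in electronic energy, between the minima at the two ends of the path.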